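The bonds to be made and to be broken are read by their atom labels from the step as drawn: `FC(F)(F)[C:8]#[N+:1][O-:4].N#CC[N:6]=[CH2:7]>>N#CC[N:6]1[C:8](C(F)(F)F)=[N:1][O:4][CH2:7]1`. The step drawn here, read from left to right, is a 1,3-dipolar cycloaddition of a nitrile oxide to an imine. Two molecules stand on the left. In the nitrile oxide `[O-:4][N+:1]#[C:8]C(F)(F)F`, C8 carries the trifluoromethyl group and is triple-bonded to N1; N1 bears a formal positive charge and O4 a formal negative one. In the imine `[CH2:7]=[N:6]CC#N`, N6 and C7 share a double bond. C7 is a methylene end with two hydrogens, and N6 bears a methylene group that holds the cyano group. One molecule stands on the right, `N#CC[N:6]1[CH2:7][O:4][N:1]=[C:8]1C(F)(F)F`, and it has no formal charges. Two bonds form. C8-N6 forms between the carbon of the nitrile oxide and the nitrogen of the imine, and O4-C7 forms between the oxygen of the nitrile oxide and the methylene end of the imine. No drawn bond breaks outright. N6-C7 drops to a single bond, and C8-N1, drawn triple on the left, is drawn double on the right. The product's ring has five atoms: N6, C8, N1, O4 and C7. The two substituted ring atoms, C8 and N6, are neighbours in it, and C7 keeps its two hydrogens. A reaction energy here is the product side's energy less the reactant side's, taken between the separate, relaxed molecules of the two sides; the level is B3LYP-D3(BJ)/def2-SVP in the gas phase, for geometries and harmonic frequencies too; in this class two molecules become one. This step's reaction energy is -42.5 kcal/mol in electronic energy and -38.4 kcal/mol with zero-point energy: a correction of +4.1 kcal/mol. The correction is a change in zero-point energy, the energy that every vibration keeps even at absolute zero: where two molecules join, part of their translation and rotation turns into new vibrations, which add to the product side's zero-point energy. Over 22,029 computed steps of every class in which two molecules become one (up to 28 non-hydrogen atoms), +4.5 kcal/mol is the median correction, and from +3.4 kcal/mol to +5.6 kcal/mol lie four in five; without a class to go by, the estimate is the electronic reaction energy plus 4.5 kcal/mol, give or take 1.1 kcal/mol. That margin comes from the classes counted, most of them cycloadditions, and holds less often outside them. Narrowed to this class (74 counted steps) the median correction is +4.1 kcal/mol and four in five fall between +3.5 kcal/mol and +5.0 kcal/mol; this step's own correction lies inside that range. With the class known, add 4.1 kcal/mol to a further step's electronic reaction energy to get the one with zero-point energy, with a margin of 0.9 kcal/mol (how far that range reaches from its median); the two margins come from how far the corrections scatter; the error of the level itself is in neither. Worked on this step, the rule by the count of molecules gives -38.0 kcal/mol; computed: -38.4 kcal/mol; 0.4 kcal/mol apart, inside the count's margin of 1.1 kcal/mol. With the class's median, -42.5 kcal/mol plus 4.1 kcal/mol, the estimate for this step, -38.4 kcal/mol, meets the computed value to the tenth; the nearer estimate is the class's.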